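I start with what is drawn. One partner is `[N-:4]=[N+:5]=[O:1]`, three atoms in a row: N4, N5, O1. The other is `[CH2:7]=[C:6](OC(C)=O)C(=O)OC`. Its C6 carries an acetoxy group and a methyl ester group. Its C7 is a plain methylene end. The product is `COC(=O)[C@@:6]1(OC(C)=O)[CH2:7][N:4]=[N:5][O:1]1`, a ring of five atoms. O1-C6 forms. N4-C7 forms. C6-C7 drops to a single bond, and so does N5-O1. Two bonds form, none breaks.

Now the height of the climb, before any number. The forecaster reasoned that the three-atom partner is a reluctant one. It reasoned that bending this linear unit and giving up part of its pi system would cost a great deal before the new bonds pay back. The forecaster thought that the two groups on C6 would steady an uneven bond formation, and that this would take something off the barrier. For the reaction energy, the forecaster argued that two new sigma bonds should outweigh the pi bonding that is given up. It expected the weak nitrogen-oxygen single bond in the ring to blunt the release.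

I need a convention before I quote anything: barriers are counted from the separated molecules; unless something else is named they are given in electronic energy, in the gas phase, at ωB97M-V/def2-TZVP//B3LYP-D3(BJ)/def2-SVP. For this saddle point, with the methyl ester's carbonyl group s-cis to the C6-C7 double bond, the calculation gives a barrier in electronic energy above the separated molecules at ωB97M-V/def2-TZVP//B3LYP-D3(BJ)/def2-SVP in the gas phase that comes to 30.0 kcal/mol. On the height, the blind forecast of 24.0 kcal/mol for the barrier in electronic energy above the separated molecules at ωB97M-V/def2-TZVP//B3LYP-D3(BJ)/def2-SVP in the gas phase was 6.0 kcal/mol too low. Across the whole step I find a reaction energy of -14.6 kcal/mol in electronic energy between the separate, relaxed molecules of the two sides at ωB97M-V/def2-TZVP//B3LYP-D3(BJ)/def2-SVP in the gas phase. The blind forecast of -13.0 kcal/mol for the reaction energy in electronic energy between the separate, relaxed molecules of the two sides at ωB97M-V/def2-TZVP//B3LYP-D3(BJ)/def2-SVP in the gas phase was 1.6 kcal/mol too high, which counts as a hit.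

Next question: from where do I count? With the other starting point, the same saddle point has a barrier in electronic energy above the complex of the two partners at ωB97M-V/def2-TZVP//B3LYP-D3(BJ)/def2-SVP in the gas phase that comes to 34.6 kcal/mol.

Then the level. I keep the geometries and change the method: with the saddle point and the minima on both sides kept as optimised at B3LYP-D3(BJ)/def2-SVP, the barrier in electronic energy above the separated molecules in the gas phase comes to 23.7 kcal/mol at B3LYP-D3(BJ)/def2-SVP, 32.4 kcal/mol at M06-2X/def2-TZVP, 23.6 kcal/mol at PBE0-D3(BJ)/def2-SVP and 30.0 kcal/mol at ωB97M-V/def2-TZVP. Against the geometry's own level, going from B3LYP-D3(BJ)/def2-SVP to M06-2X/def2-TZVP//B3LYP-D3(BJ)/def2-SVP, in electronic energy in the gas phase, raises the barrier, counted from the separated molecules, by 8.8 kcal/mol. For the other functional, going from B3LYP-D3(BJ)/def2-SVP to PBE0-D3(BJ)/def2-SVP//B3LYP-D3(BJ)/def2-SVP, in electronic energy in the gas phase, moves the barrier, counted from the separated molecules, by 0.0 kcal/mol, which counts as about the same.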